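I start from the drawing: `CC[CH:4]=[N+:8]=[N-:9].C[C:1]#[C:5]C1OCCO1>>CC[C@H:4]1[N:8]=[N:9][C:1](C)=[C:5]1C1OCCO1`. C4 carries an ethyl group and one hydrogen. It is bonded to N8, which bears the formal positive charge. N9 is the terminal nitrogen and bears the formal negative charge. On the other molecule, C5 and C1 share the triple bond, and neither of them carries a hydrogen. C1 carries a methyl group. C5 carries a ring, joined through the carbon that stands between the two oxygens. That ring has five atoms, two of them oxygen.

Now I compare the two sides, atom by atom. Two bonds form: C4-C5 and N9-C1. That settles the map. C4 pairs with the ring-bearing carbon, and N9 pairs with the methyl-bearing carbon. C4-N8 drops to a single bond. C5-C1 is drawn triple on the left and double on the right. Neither nitrogen carries a formal charge on the right. In the product C4 holds the ethyl group, its hydrogen, N8 and C5. The oxygen ring stays as drawn, and so do the methyl and ethyl groups. The product has a new ring of five atoms, with both nitrogens in it. I am done with the drawing.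

The step drawn here, read from left to right, is a 1,3-dipolar cycloaddition of a diazo compound to an alkyne.

I fix my terms now. The level is B3LYP-D3(BJ)/def2-SVP in the gas phase, the energies are given in electronic energy and a barrier is counted from the complex of the two partners, unless something else is named. By bond order is meant the Wiberg bond order in the IAO basis, by charge the IAO charge.

Along the path I watch C4-C5 and N9-C1. At 24% of the stretch of the path in which the bonds change, the electronic energy at B3LYP-D3(BJ)/def2-SVP in the gas phase is 14.9 kcal/mol above the complex of the two partners, with C4-C5 at 2.39 Å (bond order 0.18), N9-C1 at 2.44 Å (0.15).

Where does the transition state lie? The transition state comes at 33% of the stretch of the path in which the bonds change.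

How high is the barrier? The calculation gives a barrier of 15.7 kcal/mol at B3LYP-D3(BJ)/def2-SVP in the gas phase, in electronic energy, above the complex of the two partners. Beside it stands a barrier of 17.7 kcal/mol at ωB97M-V/def2-TZVP//B3LYP-D3(BJ)/def2-SVP in the gas phase, in electronic energy, above the complex of the two partners.

How far have the two forming bonds come at the transition state? At the transition state the two forming bonds stand, on average, at 25% of their change in bond order; under 40% counts as early and over 60% as late, so it is early; the per cent of the stretch measures something else, the place on the way.

Now I go to the other edge of the stretch, and I look at C4-C5 and N9-C1 again. At 98% of the stretch of the path in which the bonds change, the electronic energy at B3LYP-D3(BJ)/def2-SVP in the gas phase is 37.5 kcal/mol below the complex of the two partners, with C4-C5 at 1.58 Å (bond order 0.97), N9-C1 at 1.55 Å (0.99).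

At 98% of that stretch the path is not yet at its end: the energy there lies 14.7 kcal/mol above the minimum at the product end of the path. The step has a reaction energy of -52.2 kcal/mol at B3LYP-D3(BJ)/def2-SVP in the gas phase, in electronic energy, between the minima at the two ends of the path.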